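Question: what does the step `COC(OC)[C@@:1]1(C)[CH2:8][C:6](=O)[O:5]1>>COC(OC)[C:1](C)=[CH2:8].O=[C:6]=[O:5]` do to the bonds of its ring, and how high is the barrier of that step?

Start with the groups on the reacting atoms. The reactant is a four-membered lactone whose ring runs C1, C8, C6, O5 and back to C1. C1 bears no hydrogen: besides its ring bonds to C8 and O5 it carries a methyl group and a dimethoxymethyl group, whose carbon holds two methoxy groups and one hydrogen. C8 is a methylene carbon between C1 and C6. C6 is the carbonyl carbon of the ring ester, double-bonded to an oxygen outside the ring and single-bonded to O5 and C8. O5 is the ring oxygen, bonded to C1 on one side and to C6 on the other.

The products settle which bonds must change. Carbon dioxide holds C6, O5 and the carbonyl oxygen, so C6 has parted from C8 and O5 has parted from C1. C8-C6 breaks, and C1-O5 breaks. These two single bonds of the ring share no atom. The pairs that stay joined are C1 with C8 and C6 with O5. C8-C1 rises to a double bond: this is the alkene of the product, with a methylene end at C8. O5-C6 rises to a double bond: this is the second carbon-oxygen double bond of carbon dioxide.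

Now count at each atom. C1 has four single bonds in the reactant and, in the alkene, two single bonds and one double bond. C6 has one double bond and two single bonds in the reactant and two double bonds in carbon dioxide. O5 has two single bonds in the reactant and one double bond in the product. The methyl group and the dimethoxymethyl group stay on C1, and no bond inside them changes. C1 is the one stereocentre of the reactant, and neither product has one.

How high is the climb to the saddle point between the ring and the two products?

Each number in a solvent rests on single points at the gas-phase geometries, in electronic energy at B3LYP-D3(BJ)/def2-SVP, and is set against the gas phase; the barrier is counted from the minimum at the reactant end of the path; up to 0.5 kcal/mol counts as about the same.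

The calculation finds a barrier of 34.8 kcal/mol in the gas phase.

The conductor-like model lowers the barrier by 3.1 kcal/mol in acetonitrile and lowers it by 1.6 kcal/mol in toluene.

SMD lowers the barrier by 2.8 kcal/mol in acetonitrile and lowers it by 1.3 kcal/mol in toluene.

Which of the two continuum models is used, the conductor-like one or SMD, moves the barrier by no more than 0.5 kcal/mol for either solvent.

By charge is meant the IAO charge.

The labelled atoms are C1, C8, C6 and O5, the four atoms of the ring as drawn; C8-C6 and C1-O5 break, and C8-C1 and O5-C6 each rise to a double bond.

The labelled atoms bear 0.29 e more charge, whatever its sign, at the transition state than at the reactant end of the path.

Take 100 steps computed alike whose labelled atoms bear over 0.10 e more charge, signs aside, at the transition state: acetonitrile in the conductor-like model lowers the barrier in 64 of them, leaves it about the same in 20 and raises it in 16; this step is among the 64 with the lower barrier; in SMD acetonitrile lowers this step's barrier.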